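In `COC[C@@H:8]1[O:2][O:3][O:6][CH2:7]1` the reacting atoms all belong to a five-membered ring made of three oxygen atoms in a row, O2, O3 and O6, and two carbon atoms, C7 and C8. C7 is an unsubstituted methylene group bonded to O6. C8 carries one hydrogen, the ring oxygen O2 and, outside the ring, a methoxymethyl group. The ether oxygen of that side chain is separated from C8 by one methylene group and takes no part in the bonds that change.

The products are `[O+:6]([O-:3])=[CH2:7]` and `COC[CH:8]=[O:2]`. To reach them the ring must open at two places: C7-C8 breaks, and O3-O2 breaks. O6 and O3 stay joined and leave with C7, while O2 stays on C8 together with the side chain. In the drawn structures C7-O6 rises to a double bond, with a positive formal charge on O6 and a negative one on O3, and O2-C8 rises to a double bond, which gives the aldehyde group.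

The saddle point and the minima on both sides of it were optimised at B3LYP-D3(BJ)/def2-SVP in the gas phase; every other level discussed is a single point on those geometries. As a convention, energies are given in electronic energy at B3LYP-D3(BJ)/def2-SVP in the gas phase, unless something else is named, and a barrier is counted from the reactant at its lowest located minimum. How high is the barrier for this ring opening, and how far does the number differ among the levels applied to it?

The dispersion term comes up at the geometry's own level: at B3LYP-D3(BJ)/def2-SVP, in electronic energy, the D3(BJ) dispersion term moves the barrier, counted from the reactant at its lowest located minimum, by 0.3 kcal/mol, which counts as about the same. With the other hybrid and the triple-zeta basis set, set against B3LYP-D3(BJ)/def2-SVP, PBE0-D3(BJ)/def2-TZVP//B3LYP-D3(BJ)/def2-SVP raises the barrier, counted from the reactant at its lowest located minimum, by 5.7 kcal/mol, both in electronic energy in the gas phase. For the range-separated level with the geometry's own basis set, set against B3LYP-D3(BJ)/def2-SVP, ωB97X-D/def2-SVP//B3LYP-D3(BJ)/def2-SVP raises the barrier, counted from the reactant at its lowest located minimum, by 5.6 kcal/mol, both in electronic energy in the gas phase. With the triple-zeta basis set in its place, set against B3LYP-D3(BJ)/def2-SVP, ωB97X-D/def2-TZVP//B3LYP-D3(BJ)/def2-SVP raises the barrier, counted from the reactant at its lowest located minimum, by 6.5 kcal/mol, both in electronic energy in the gas phase.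

What these shifts show is limited to this one saddle point and these levels. As for the barriers themselves, the barrier in electronic energy above the reactant at its lowest located minimum in the gas phase, always with the saddle point and the minima on both sides as optimised at B3LYP-D3(BJ)/def2-SVP, comes to 16.6 kcal/mol at B3LYP-D3(BJ)/def2-SVP, 16.9 kcal/mol at B3LYP/def2-SVP, 22.3 kcal/mol at PBE0-D3(BJ)/def2-TZVP, 22.2 kcal/mol at ωB97X-D/def2-SVP and 23.1 kcal/mol at ωB97X-D/def2-TZVP.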